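`[H]/N=[CH:4]\[CH:8](O)/[C:1](O)=[N:3]/C`

Four atoms make up the ring in which everything happens: C1, N3, C4 and C8. In the reactant `[H]/N=[CH:4]\[CH:8](O)/[C:1](O)=[N:3]/C` three of its sides are already bonds. C4 is joined to C8, C8 to C1, and C1 to N3 by a double bond. The open side is the one between N3 and C4.

What must happen to reach `[H]/N=[CH:4]\[N:3](C)/[C:1](O)=[CH:8]\O`? C4 is the carbon of the imine group at the end of the chain. In the reactant it hangs on C8, the carbon that carries a hydroxyl group. In the product it hangs on N3, the nitrogen that carries the methyl group. So N3-C4 forms and C8-C4 breaks. The imine group moves across the ring from carbon to nitrogen. The other two sides answer in the drawn structures: N3-C1 drops to a single bond, and C1-C8 rises to a double bond.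

Three questions are open. Does the bond to nitrogen change before the bond to carbon, or is it the other way round? Where on the path does the transition state lie? How high is the barrier?

Two conventions are needed to follow the path. For the bonds, the bond orders are of Wiberg's kind, in the IAO basis and the charges are IAO charges. For the heights, energies are given in electronic energy at B3LYP-D3(BJ)/def2-SVP in the gas phase, unless something else is named, and a barrier is counted from the minimum at the reactant end of the path.

The place to look is C4, which stands between its old partner C8 and its new partner N3. How does C4 stand to each of them on the way up? In the calculation, at 24% of the stretch of the path in which the bonds change the electronic energy at B3LYP-D3(BJ)/def2-SVP in the gas phase is 43.2 kcal/mol above the minimum at the reactant end of the path, with N3-C4 at 1.78 Å (bond order 0.45), C8-C4 at 1.61 Å (0.86).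

Which of the two bonds to C4 changes before the other? As for the sequence, along the path N3-C4 changes before C8-C4.

Where is the top of the path? According to the computed path, the transition state lies at 44% of the stretch of the path in which the bonds change.

How high is that top? The four-membered ring at the saddle point comes with a barrier of 50.1 kcal/mol in electronic energy above the minimum at the reactant end of the path at B3LYP-D3(BJ)/def2-SVP in the gas phase. A single-point energy on the same geometry yields a barrier of 52.7 kcal/mol in electronic energy above the minimum at the reactant end of the path at ωB97M-V/def2-TZVP//B3LYP-D3(BJ)/def2-SVP in the gas phase.

The remaining thing to look at is the far side of the saddle point, and again the two partners of C4. What is left of the link to C8, and what has the link to N3 become? On the product side, at 75% of the stretch of the path in which the bonds change the electronic energy at B3LYP-D3(BJ)/def2-SVP in the gas phase is 26.9 kcal/mol above the minimum at the reactant end of the path, with N3-C4 at 1.43 Å (bond order 1.00), C8-C4 at 2.50 Å (0.08).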